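The bonds in question carry the labels of `c1(nncc(-c2ccc(Br)cc2)n1)/[NH+:7]=[C:9](/c1ccc(F)cc1)C.c1c[nH:2][c:1](C)[cH:4]1.O(P([O-])(Oc1ccccc1)=O)c1ccccc1>>c1cc(ccc1-c1nc(nnc1)[NH:7][C@@:9](C)([C@@H:4]1C=C[NH+:2]=[C:1]1C)c1ccc(cc1)F)Br.c1(ccccc1)OP(Oc1ccccc1)(=O)[O-]`: C9-C4 forms, and no bond is drawn as breaking. C9-N7 falls to a single bond, C4-C1 becomes a single bond, and C1-N2 turns into a double bond.

The change drawn is an addition of an indole or pyrrole to an iminium ion, with a phosphate beside both.

What sits on the reacting atoms? C9 carries a methyl group and a fluorophenyl ring and is doubly bonded to N7, the atom with the positive formal charge in the reactant. N7 bears a hydrogen and a six-membered ring with three nitrogen atoms, and that ring bears a bromophenyl group. In the pyrrole, C4 carries a hydrogen and is bonded to C1, and C1 bears the methyl group and is bonded to N2. In the product, the positive formal charge stands on N2, and C4 keeps its hydrogen. The diphenyl phosphate, with its negative formal charge, is drawn the same on both sides.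

How far apart are C9 and C4 in the transition structure? The computed structure has C9-C4 of length 2.13 Å at the saddle point; beside it stands a C9-C4 distance of 1.61 Å at the end of the path.

How do the four bonds stand in the saddle-point structure? GFN2-xTB provided the Wiberg bond orders. The transition state shows a bond order of 0.36 for C9-C4 at the saddle point and a bond order of 1.25 for C9-N7. Within the five-membered ring, the calculation shows a bond order of 1.24 for C4-C1 and a bond order of 1.41 for C1-N2.

How high is the step? Barriers count from the minimum on the reactant side, as gas-phase electronic energy, unless noted; at the start of the path the molecules form a single complex. A neural network potential named OrbMol v2 produced energies and structures. The calculation returns a barrier of 16.6 kcal/mol. The barrier is that of one initial conformer.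

Where does the step come out? Computed for it is a reaction energy that comes to 9.2 kcal/mol from one end of the path to the other, with the products together as an ion pair. The potential imitates ωB97M-V/def2-TZVPD. A fit to DFT on steps of this kind raised the energy of the saddle point by four tenths of a kcal/mol.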